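Notes to self on what "the barrier" means for this cycloaddition. Reading the drawn structures: the diene `Br[C:1]([CH:3]=[CH2:6])=[CH2:5]` carries bromine on C1, an inner carbon, and its ends C5 and C6 are plain methylene groups. The partner `O=C1CC[CH:4]=[C:2]1Br` is a five-membered ring ketone; C2 bears bromine and sits next to the carbonyl carbon, and C4 carries one hydrogen. C6-C2 forms and C5-C4 forms. C3-C1 rises to a double bond, while C6-C3, C1-C5 and C2-C4 each drop to a single bond. The reacting atoms form a ring of six at the saddle point, in the exo shape, and the product is `O=C1CC[C@@H]2CC(Br)=CC[C@]12Br`.

The forecaster reasoned that the carbonyl group should ease the addition and that the bromine on the diene should help a little. It reasoned that building a carbon with four non-hydrogen neighbours at C2 should cost something, so the climb was expected to lie somewhat above that of a simple enone addition. For the reaction energy the forecaster reasoned that trading two pi bonds for two sigma bonds should release much energy, but that the fused product with its bromine-bearing ring-fusion carbon would take part of it back.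

Convention for everything below: the level is ωB97M-V/def2-TZVP//B3LYP-D3(BJ)/def2-SVP in the gas phase and the energies are given in electronic energy, unless something else is named; a barrier is counted from the separated molecules. The saddle point stands at a barrier of 21.3 kcal/mol in electronic energy above the separated molecules at ωB97M-V/def2-TZVP//B3LYP-D3(BJ)/def2-SVP in the gas phase. The blind forecast of 21.0 kcal/mol for the barrier in electronic energy above the separated molecules at ωB97M-V/def2-TZVP//B3LYP-D3(BJ)/def2-SVP in the gas phase came out 0.3 kcal/mol too low, which counts as a hit. On the product side, the blind forecast of -33.0 kcal/mol for the reaction energy in electronic energy between the separate, relaxed molecules of the two sides at ωB97M-V/def2-TZVP//B3LYP-D3(BJ)/def2-SVP in the gas phase came out 12.5 kcal/mol too high.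

Now the kinds of energy, one after another. The vibrational ground-state term leads to a barrier of 22.9 kcal/mol in electronic energy with zero-point energy above the separated molecules at ωB97M-V/def2-TZVP//B3LYP-D3(BJ)/def2-SVP in the gas phase. Next comes a barrier of 22.3 kcal/mol in enthalpy above the separated molecules at ωB97M-V/def2-TZVP//B3LYP-D3(BJ)/def2-SVP in the gas phase. The step after that is a barrier of 36.6 kcal/mol in free energy (harmonic, 1 atm) above the separated molecules at ωB97M-V/def2-TZVP//B3LYP-D3(BJ)/def2-SVP in the gas phase. The treatment after Grimme lets each vibration's entropy lie between that of a harmonic oscillator and that of a free rotor, closer to the rotor the softer the vibration, while zero-point energy and enthalpy stay harmonic. With it the same saddle point has a barrier of 37.3 kcal/mol in free energy (low modes after Grimme, 1 atm) above the separated molecules at ωB97M-V/def2-TZVP//B3LYP-D3(BJ)/def2-SVP in the gas phase. Changing the standard state as well leaves a barrier of 35.4 kcal/mol in free energy (low modes after Grimme, 1 M) above the separated molecules at ωB97M-V/def2-TZVP//B3LYP-D3(BJ)/def2-SVP in the gas phase.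

Then the other levels on the same geometries: keeping the structures of the saddle point and of the minima on both sides as B3LYP-D3(BJ)/def2-SVP gave them, the barrier in electronic energy above the separated molecules in the gas phase is 14.3 kcal/mol at B3LYP-D3(BJ)/def2-SVP, 17.6 kcal/mol at M06-2X/6-31G(d), 20.9 kcal/mol at M06-2X/def2-TZVP, 18.6 kcal/mol at ωB97X-D/def2-SVP and 21.3 kcal/mol at ωB97M-V/def2-TZVP.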